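`C[C:3](=O)[O:8]/[CH:9]=[CH:6]\[CH:2]=[N:4]\C1OCCO1`

N4-C3 is the bond to be made and O8-C3 the bond to be broken in `C[C:3](=O)[O:8]/[CH:9]=[CH:6]\[CH:2]=[N:4]\C1OCCO1>>C[C:3](=O)[N:4](C1OCCO1)/[CH:2]=[CH:6]\[CH:9]=[O:8]`. The step drawn here, read from left to right, is a 1,5-shift of an acyl group from oxygen to nitrogen. The reactant on the left is an ester of an enol. C3 carries a methyl group and a doubly bonded oxygen, and its third bond runs to O8. O8 sits on C9, C9 is doubly bonded to C6, C6 is singly bonded to C2, and C2 is doubly bonded to N4, an imine nitrogen. O8, C9, C6, C2 and N4 make up a chain of five atoms, with the acyl group on O8 at one end and N4 at the other. C9, C6 and C2 each carry one hydrogen and no other substituent. On the double bond between C6 and C9, the drawing has O8 and C2 cis to each other. On the double bond between C2 and N4, it has C6 and the ring substituent of N4 trans to each other. That substituent is a dioxolane ring, five-membered, of three carbons and two oxygens, and it is attached to N4 through the ring carbon that lies between the two oxygens. No bond of this ring forms or breaks, and the ring stays on N4 from left to right. The whole step takes place within one molecule, and neither side carries a formal charge. C3 moves from O8 to N4, keeping its methyl group and its doubly bonded oxygen: N4-C3 forms and O8-C3 breaks. In the same step the double bonds of the chain shift along it. C9-O8 rises to a double bond, C6-C9 drops to a single bond, C2-C6 rises to a double bond and N4-C2 drops to a single bond. The product on the right is an amide and an aldehyde in one molecule. N4 now carries C3 of the acetyl group, the ring carbon and C2, while C9 and O8 form a formyl group at the far end of the chain. On the new double bond between C2 and C6, the drawing has N4 and C9 cis to each other. Counted from the minimum at the reactant end of the path, the energies are electronic, at B3LYP-D3(BJ)/def2-SVP in the gas phase; how far a bond has come is measured by the share made of its change in Wiberg bond order from end to end of the path. This step's barrier is 9.6 kcal/mol and its reaction energy -2.9 kcal/mol. The saddle point has N4-C3 at 1.87 Å (bond order 0.46) and O8-C3 at 1.61 Å (bond order 0.62). 45%: so far, on the mean, the two forming and breaking bonds have come at the saddle point; over 35 steps of the class, computed alike, the median is 37%, and the middle eight tenths run from 31% to 41%: this step lies over the upper end of that span. These steps split at their median reaction energy, -6.4 kcal/mol: the more downhill half has its saddle points at a median of 35%, the other half at 37%: in this class the bonds have come less far at the saddle points of the more downhill steps; this step is of the less downhill half. Over 167 classes computed alike the classes' saddle points lie at a median of 26% in the most downhill third of the classes, by their median reaction energies (-107.9 kcal/mol to -35.0 kcal/mol), of 39% in the middle third and of 51% in the third at the uphill end (-7.8 kcal/mol to +38.4 kcal/mol); this step's class, at -6.4 kcal/mol, stands in the last third; for related steps textbooks know this direction, the more downhill the earlier the saddle point, as the Hammond postulate. A next step of this step's class has 6 points to allow for around the class's median: eight of ten or more of its steps keep within that; less far the more downhill that next step is.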